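How close can somebody who sees only the drawing `CC[C@@:3]1(CC#N)[CH2:7][C:6](=O)[O:4]1>>CC[C:3](CC#N)=[CH2:7].O=[C:6]=[O:4]` come to the shape of its saddle point and to its barrier?

The forecaster thought of C3 before anything else: a tertiary carbon with an ethyl group and a cyanomethyl group should support positive charge.

As drawn, from left to right, this step is a loss of carbon dioxide from a beta-lactone ([2+2] cycloreversion to an alkene).

Let us read the drawing itself before we go on with that thought. The reactant holds a four-membered ring. Its members are C3, O4, C6 and C7. C3 bears the ethyl group and the cyanomethyl group, C7 is a methylene, and C6 carries the carbonyl oxygen. The cyano group stands one carbon away from C3. C3-O4 and C7-C6 break, while C7-C3 rises to a double bond in the alkene `C=C(CC)CC#N` and O4-C6 rises to a double bond in the carbon dioxide `O=C=O`.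

Now back to the forecaster, one step of its reasoning at a time. The forecaster reasoned that C3-O4 would stretch furthest on account of C3. The forecaster expected C7-C6 to trail, since an unsubstituted methylene would carry negative charge poorly. The forecaster pictured C3-O4 as the more stretched of the two at the saddle point.

The barrier came next in its thinking. The forecaster argued that the substituents on C3 should ease the step by supporting the charge separation. It reasoned that the cyano group should counteract this slightly from one carbon away. The forecaster concluded that the net effect of the substituents should be mild. The forecaster reasoned that the step would still have to pay for two ring bonds breaking at once.

Last came the look of the saddle point. The forecaster judged that both bonds would be only partly broken there and the alkene not yet formed, and the forecaster concluded that the transition state should be central.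

Now put the drawing down and open the calculation, with the geometry to begin with. Take the carbon-oxygen bond of the ring. The optimised structures have C3-O4 measuring 1.47 Å at the reactant end of the path and C3-O4 measuring 2.18 Å at the transition state. The forecast of 2.10 Å for C3-O4 is 0.08 Å shorter than the calculated value and counts as a hit.

The carbon-carbon bond of the ring is the next one to look at. Along the path this bond shows C7-C6 measuring 1.53 Å at the reactant end of the path, then C7-C6 measuring 1.78 Å at the transition state. The forecast of 1.90 Å for C7-C6 is 0.12 Å longer than the calculated value and counts as a hit.

To see how far each bond has come, we turn to bond orders, and by bond order is meant the Wiberg bond order in the IAO basis, by charge the IAO charge, at B3LYP-D3(BJ)/def2-SVP. The two breaking bonds carry a bond order of 0.17 for C3-O4 at the transition state and a bond order of 0.57 for C7-C6. The two bonds headed for double-bond status carry a bond order of 1.25 for C7-C3 and a bond order of 1.47 for O4-C6. For the progress of the breaking pair, C3-O4 stands at 80% of its change in bond order, while C7-C6 stands at 40% of its change in bond order. The two breaking bonds have made 60% of their change in bond order on average, with a synchronicity of 0.66 at the transition state. The blind forecast that the transition state would be central holds: this is a central transition state.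

You may also like to know the sequence of events. Along the path C3-O4 changes before C7-C6, and along the path the bonds change in one stage.

The two atoms that leave as carbon dioxide are worth a glance as well. The calculation assigns a charge of -0.38 e on O4 at the reactant end of the path and a charge of -0.54 e on O4 at the transition state. For the carbon partner it assigns a charge of 0.53 e on C6 at the reactant end of the path and a charge of 0.58 e on C6 at the transition state.

That leaves the energy, the other half of your question. For everything on energy, what follows is electronic energy at PBE0-D3(BJ)/def2-SVP on geometries from B3LYP-D3(BJ)/def2-SVP in the gas phase wherever nothing else is named, with each barrier counted from the minimum at the reactant end of the path. Between the two ends of the step, the calculation arrives at a reaction energy of -3.6 kcal/mol in electronic energy between the minima at the two ends of the path at PBE0-D3(BJ)/def2-SVP//B3LYP-D3(BJ)/def2-SVP in the gas phase. The climb itself comes out as a 40.6 kcal/mol barrier in electronic energy above the minimum at the reactant end of the path at PBE0-D3(BJ)/def2-SVP//B3LYP-D3(BJ)/def2-SVP in the gas phase. The blind forecast of 40.0 kcal/mol for the barrier in electronic energy above the minimum at the reactant end of the path at PBE0-D3(BJ)/def2-SVP//B3LYP-D3(BJ)/def2-SVP in the gas phase lies 0.6 kcal/mol under the calculated value and counts as a hit. PBE0-D3(BJ)/def2-SVP puts this step's reaction energy too high: on the same geometries ωB97M-V/def2-TZVP gives -8.5 kcal/mol.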